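`O=[S@@:6]1[CH2:5][CH:2]=[CH:8][CH2:3][O:9]1>>O=[S:6]=[O:9].[CH2:5]=[CH:2][CH:8]=[CH2:3]`

`C[Si](C)(C)C[C:2]1=[CH:8][CH2:3][O:9][S@@:6](=O)[CH2:5]1>>C[Si](C)(C)C[C:2]([CH:8]=[CH2:3])=[CH2:5].O=[S:6]=[O:9]`

Taken from left to right as drawn, each of the two reactions is a retro-hetero-Diels-Alder loss of sulfur dioxide from a sultine to a diene.

The hydrogen member and the (trimethylsilyl)methyl member share one core: a six-membered ring of S6, C5, C2, C8, C3 and O9, with a double bond between C2 and C8 and an extra oxygen on S6. The left-hand side of each reaction holds that ring compound alone. The right-hand side holds two separate molecules: sulfur dioxide, made up of S6, O9 and the extra oxygen, and an open diene with the carbon chain C5, C2, C8, C3. Two ring bonds are gone: C5-S6 breaks and C3-O9 breaks. The right-hand side also has new double bonds: C5-C2 rises to a double bond, C8-C3 rises to a double bond, and O9-S6 rises to a double bond. C2-C8 drops to a single bond. The one change between the members is on C2. In the hydrogen member C2 carries a hydrogen; in the (trimethylsilyl)methyl member it carries that group, attached through its methylene carbon. On both sides of each reaction the group sits directly on C2, an atom whose bonds change. In the ring, C2 stands between C5 and C8, and in the diene it is an inner carbon between the same two atoms.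

The four numbers rest on the structures optimised at B3LYP-D3(BJ)/def2-SVP; one definition serves both members: right-hand side less left-hand side, taken between the separate, relaxed molecules of the two sides; only the level changes; the reaction energies stay electronic and in the gas phase; which member has the lower, that is the more negative, reaction energy is said only for differences above 1.0 kcal/mol.

At B3LYP/def2-SVP the reaction energy of the hydrogen member is 8.2 kcal/mol and that of the (trimethylsilyl)methyl member 11.7 kcal/mol, so that the hydrogen member lies 3.5 kcal/mol lower.

For the reaction energy at B3LYP-D3(BJ)/def2-SVP the calculation returns 14.4 kcal/mol for the hydrogen member and 19.5 kcal/mol for the (trimethylsilyl)methyl member, so that the hydrogen member lies 5.1 kcal/mol lower.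

Subtracting the hydrogen member's reaction energy from the (trimethylsilyl)methyl member's gives the energy of a formal exchange: the (trimethylsilyl)methyl member's reaction forwards, the hydrogen member's backwards.

The step from B3LYP/def2-SVP to B3LYP-D3(BJ)/def2-SVP changes the reaction energy of the hydrogen member by +6.2 kcal/mol and that of the (trimethylsilyl)methyl member by +7.8 kcal/mol; the difference between the two changes by 1.6 kcal/mol, from +3.5 kcal/mol to +5.1 kcal/mol.

In this class, where 306 pairs of 266 reactions are counted, the median shift of a reaction energy is 7.6 kcal/mol in size, the median change of a difference 0.2 kcal/mol; eight in ten differences change by 0.7 kcal/mol or less; a lower member is named at B3LYP/def2-SVP in 151 pairs; at B3LYP-D3(BJ)/def2-SVP that member stays lower in 142, gives way in none, and the call is too close in 9; this pair was itself counted for the class.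

Looking ahead to the next pair of this class, carry the difference at B3LYP/def2-SVP over unchanged; eight times out of ten the difference at B3LYP-D3(BJ)/def2-SVP lies within 0.7 kcal/mol of that; in 142 of the 151 ranked pairs the lower member stays the same; single reaction energies are shifted at least twice as much, 7.6 kcal/mol against 0.2 kcal/mol in the median; the accuracy of either level is not what these counts test.

The rule, applied to this pair, misses by 1.6 kcal/mol, outside the 0.7 kcal/mol allowed; and the hydrogen member keeps the lower reaction energy from B3LYP/def2-SVP to B3LYP-D3(BJ)/def2-SVP.

How often such an estimate holds was counted on some computed cases of the class; for further cases it may hold less often.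

A basis as small as def2-SVP describes oxidised sulfur poorly. On the same geometries the more reliable ωB97M-V/def2-TZVP gives reaction energies of +8.8 kcal/mol for the hydrogen member and +11.3 kcal/mol for the (trimethylsilyl)methyl member.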